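We put the step on the board: `c1cc(c(NC(=O)[C@H](C)[N:5]2CCCN(C(CC)=O)CC2)cc1)C(=O)C.[CH3:7][Cl:8]>>CCC(=O)N1CCC[N@+:5]([C@@H](C)C(=O)Nc2ccccc2C(C)=O)([CH3:7])CC1.[Cl-:8]`. Let us read the left side. N5 is a ring nitrogen with three bonds to carbon: two go to ring methylene groups, and the third goes to a side-chain carbon that carries a methyl group and an amide carbonyl. The amide nitrogen of that side chain sits on a benzene ring with an acetyl group beside it. The other ring nitrogen carries a propanoyl group, and the ring has seven atoms. C7 carries three hydrogens and Cl8. On the right, N5 bears four carbons and a formal positive charge, and Cl8 stands alone with a negative charge. So N5-C7 forms and C7-Cl8 breaks.

As drawn, the step is a substitution of halide by a tertiary amine.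

Two questions now stand on the board. How high is the barrier of this step, and which number do we mean when several can be quoted for one saddle point?

The measure is gas-phase electronic energy, from the isolated molecules, save where noted. Both geometries and energies were taken from a neural network potential named OrbMol v2. We begin with the bare electronic energy, and the computation returns a barrier that comes to 28.0 kcal/mol above the separate molecules, in electronic energy. One initial conformer stands behind the barrier.

Next we turn to free energy. Its low modes are treated after Grimme: each vibration's entropy lies between that of a harmonic oscillator and that of a free rotor, and the softer the vibration, the closer to the rotor, while zero-point energy and enthalpy stay harmonic. Free energy (low modes treated after Grimme, at 298 K and 1 atm) in place of electronic energy raises the barrier counted from the separated molecules by 14.1 kcal/mol. We write down a barrier that comes to 42.1 kcal/mol above the separate molecules, in free energy.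

Now the zero. Where does the count begin: with the two molecules apart, or with the two held together as a pair? Counting from the complex of both partners instead of the separated molecules adds 7.6 kcal/mol to the electronic barrier. The board now carries a barrier that comes to 35.6 kcal/mol above the partners' complex, in electronic energy. Beneath that entry we write a barrier that comes to 37.6 kcal/mol above the partners' complex, in free energy. The potential stands in for ωB97M-V/def2-TZVPD.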